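The reaction `C[C:2]1=[C:5](C2OCCO2)[O:6][C:7](=[O:1])[C:3]1=O>>C[C:2]([C:5](C1OCCO1)=[O:6])=[C:3]=O.[C-:7]#[O+:1]` starts from a five-membered ring of C2, C5, O6, C7 and C3. A methyl group sits on C2. C5 carries a cyclic acetal, itself a five-membered ring, whose acetal carbon is bonded to two oxygens joined by an ethylene bridge. C2 and C5 share the one carbon-carbon double bond of the central ring. O6 is the ring oxygen, bonded to C5 and to C7. C7 bears the exocyclic oxygen O1, so O1, C7 and O6 make up a cyclic ester. C3 is a ketone carbon with its own exocyclic oxygen, and it stands between C7 and C2. C7 therefore has three neighbours: O1, O6 and C3.

Two species stand on the product side. One is carbon monoxide, `[C-:7]#[O+:1]`, made of C7 and O1. The other is the open chain `C[C:2](=[C:3]=O)[C:5](=[O:6])C1OCCO1`. In this chain C3 is the central carbon of a ketene, doubly bonded to C2 and to its own oxygen, and C5 is a ketone carbon with O6 as its oxygen. The methyl group remains on C2 and the acetal remains on C5.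

Reading across the arrow, two bonds break: O6-C7 breaks and C7-C3 breaks, so the ring opens and C7 departs with O1. No new bond joins atoms that were apart in the ring. What remains is the rise of C7-O1 to a triple bond and a shift of double bonds along the chain of O6, C5, C2 and C3: O6-C5 rises to a double bond, C2-C5 drops to a single bond and C3-C2 rises to a double bond.

Energies are electronic, at B3LYP-D3(BJ)/def2-SVP; the barrier is counted from the minimum at the reactant end of the path; each number in a solvent rests on single points at the gas-phase geometries and is set against the gas phase; 0.5 kcal/mol or less counts as about the same. For this loss of carbon monoxide from the ring, the calculation gives a barrier of 30.7 kcal/mol in the gas phase. In the conductor-like model acetonitrile raises the barrier by 2.6 kcal/mol and toluene raises it by 1.4 kcal/mol. In SMD acetonitrile raises the barrier by 4.2 kcal/mol and toluene raises it by 2.7 kcal/mol. Between the conductor-like model and SMD the barrier differs most for acetonitrile: by 1.6 kcal/mol, SMD's being the higher. By charge is meant the IAO charge. The labelled atoms are C2, C3, C5, C7 and O6 of the ring and the exocyclic oxygen O1 on C7; at them O6-C7 and C7-C3 break, O6-C5 and C3-C2 rise to double bonds, C2-C5 drops to a single bond and C7-O1 rises to a triple bond. At the transition state the labelled atoms bear about as much charge, signs aside, as at the reactant end of the path. In every 100 steps computed alike whose labelled atoms bear about as much charge, signs aside, at the transition state, acetonitrile in the conductor-like model lowers the barrier in 51, raises it in 16 and leaves it about the same in 33: this step belongs to the 16 with the higher barrier; in SMD acetonitrile raises this step's barrier.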